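`[CH:2]#[N+:1][O-:3].c1coc([CH:9]=[S:6])n1>>c1coc([C@@H:9]2[O:3][N:1]=[CH:2][S:6]2)n1`

`Br[C:2]#[N+:1][O-:3].c1coc([CH:9]=[S:6])n1>>Br[C:2]1=[N:1][O:3][C@@H:9](c2ncco2)[S:6]1`

The two reactions shown share their class: either one, taken from left to right as drawn, is a 1,3-dipolar cycloaddition of a nitrile oxide to a thiocarbonyl group.

Both reactions have the same thiocarbonyl partner on the left-hand side, `[S:6]=[CH:9]c1ncco1`, in which C9 is double-bonded to S6 and attached to an oxazole ring. Its partner is a nitrile oxide, `[CH:2]#[N+:1][O-:3]` in the hydrogen member and `[O-:3][N+:1]#[C:2]Br` in the bromo member: a chain of three atoms with C2 triple-bonded to N1, a formal positive charge on N1 and a formal negative charge on O3. The right-hand side of each reaction is a single molecule, `[CH:2]1=[N:1][O:3][C@@H:9](c2ncco2)[S:6]1` for the hydrogen member and `Br[C:2]1=[N:1][O:3][C@@H:9](c2ncco2)[S:6]1` for the bromo member, built on a ring of five atoms: C2, N1, O3, C9 and S6. This ring holds two bonds absent from the left-hand side: C2-S6 forms and O3-C9 forms. No bond breaks as drawn. S6-C9 drops to a single bond. C2-N1, drawn triple on the left-hand side, is drawn double on the right-hand side, and the formal charges on N1 and O3 are gone. The one group changed from member to member stands on C2: a hydrogen atom in the hydrogen member, a bromine atom in the bromo member. C2 is itself an atom whose bonds change, and the group is bonded to it on both sides, on the triple-bonded carbon at the left and on the ring carbon between N1 and S6 at the right.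

One definition serves both members: right-hand side less left-hand side, taken between the separate, relaxed molecules of the two sides; a difference of 1.0 kcal/mol or less is too close to call; above that, the lower reaction energy is the more negative or less positive one; reactants and products keep the structures optimised at B3LYP-D3(BJ)/def2-SVP, where their harmonic frequencies are computed as well; only the kind of energy changes; level and medium stay B3LYP-D3(BJ)/def2-SVP and the gas phase; each free energy is that of ideal gases at 1 atm and 298.15 K; a product that is one molecule has less free motion than the two reactants had, and only the free energy counts that loss of entropy.

In electronic energy the reaction energy of the hydrogen member is -35.4 kcal/mol and that of the bromo member -40.5 kcal/mol; the bromo member's reaction energy is the lower of the two, by 5.1 kcal/mol.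

In free energy, -20.2 kcal/mol is computed as the reaction energy of the hydrogen member, -25.2 kcal/mol as that of the bromo member: a difference of 5.0 kcal/mol, and the bromo member lies lower.

The difference, the bromo member's reaction energy less the hydrogen member's, is what a formal exchange would cost or give: the bromo member's reaction forwards together with the hydrogen member's backwards.

The hydrogen member's reaction energy shifts by +15.2 kcal/mol between electronic energy and free energy; the bromo member's shifts by +15.3 kcal/mol: the difference goes from -5.1 kcal/mol to -5.0 kcal/mol, a change of 0.1 kcal/mol.

From 59 reactions of this class 83 pairs were formed and counted: this change of the kind of energy shifts a reaction energy by 16.4 kcal/mol and the difference within a pair by 0.8 kcal/mol, median sizes; in eight pairs out of ten the difference changes by at most 1.0 kcal/mol; 55 pairs can be ranked in electronic energy, and in free energy the ranking is unchanged in 53, reversed in none and lost, as too close, in 2; the pairs counted for the class include this pair.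

Given a further pair from this class, estimate the difference in free energy by the one in electronic energy; eight times out of ten the two lie within 1.0 kcal/mol; of the 55 ranked pairs the ranking survives in 53; for a single reaction energy the median shift is 16.4 kcal/mol: at least twice a difference's 0.8 kcal/mol; the accuracy of the harmonic treatment is not what these counts test.

The rule, applied to this pair, misses by 0.1 kcal/mol, within the 1.0 kcal/mol allowed; the ranking is the same both times: the bromo member lies lower in electronic energy and in free energy.

How often such an estimate holds was counted on some computed cases of the class; for further cases it may hold less often.

The electronic reaction energies are better taken from ωB97M-V/def2-TZVP, which on the same geometries gives -44.5 kcal/mol for the hydrogen member and -50.7 kcal/mol for the bromo member.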